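The reaction as drawn is `COc1ccc([C:7]2=[CH:6][C:4](=O)[C@H:5]2C#N)cc1>>COc1ccc(/[C:7]([CH:6]=[C:4]=O)=[CH:5]\C#N)cc1`, and its reacting atoms carry two groups: a cyano group on C5 and a para-methoxyphenyl group on C7. The step drawn here, read from left to right, is an electrocyclic ring opening of a cyclobutenone to a vinylketene. The two sides are isomers, and one molecule stands on each side. The reactant is a four-membered cyclic ketone with one double bond in its ring. In that reactant, C4 is the carbonyl carbon, C6 and C7 are the two alkene carbons, and C5 is the saturated ring carbon. C5 also bears a hydrogen and is a stereocentre, drawn with one defined configuration. C6 bears a hydrogen as well. The product is an open-chain molecule made of two unsaturated units joined through C6-C7: a ketene unit, which ends in the oxygen on C4, and an alkene unit made up of C7 and C5. The single bond C4-C5 breaks, and it is the only connection between atoms that is lost; no new connection between atoms appears on the product side. C4-C6 rises to a double bond. C7-C5 rises to a double bond. C6-C7 drops to a single bond. C4 now carries two double bonds, one to oxygen and one to C6. C5 is an alkene carbon in the product, and its stereocentre is gone. Across C7-C5, the drawing places the cyano group and the para-methoxyphenyl group cis to each other. A reaction energy here is the product side's energy less the reactant side's, taken between the minima at the two ends of the path; throughout this class one molecule becomes another; geometries, harmonic frequencies and energies are all computed at B3LYP-D3(BJ)/def2-SVP in the gas phase. A correction of -1.0 kcal/mol leads from this step's reaction energy of -2.4 kcal/mol in electronic energy to -3.4 kcal/mol with zero-point energy. Zero-point energy is what vibrations hold even at absolute zero; no molecule is gained or lost here, so the correction reflects stiffer or softer vibrations, not more or fewer of them. Over all 550 computed steps in which one molecule becomes another, whatever their class, none larger than 23 non-hydrogen atoms, the corrections centre on a median of +0.3 kcal/mol, with four in five between -1.0 kcal/mol and +2.1 kcal/mol; for a step whose class is not counted, that gives: the electronic reaction energy as it stands, margin 1.8 kcal/mol. Within the class, over 127 counted steps, the correction has its median at -0.9 kcal/mol; -1.3 kcal/mol to -0.5 kcal/mol holds four of five; this step lies inside that range. The class's rule gives a further step's reaction energy with zero-point energy as its electronic reaction energy less 0.9 kcal/mol, give or take 0.4 kcal/mol (how far that range reaches from its median); both margins are on the correction between the two kinds of energy, neither on the level's own error. This step by the coarser rule: -2.4 kcal/mol unchanged, against -3.4 kcal/mol from the calculation, a gap of 1.0 kcal/mol, inside that rule's margin of 1.8 kcal/mol. With the class's median instead, -2.4 kcal/mol less 0.9 kcal/mol makes -3.3 kcal/mol, 0.1 kcal/mol away from the computed -3.4 kcal/mol, inside the class's margin of 0.4 kcal/mol; here the class's rule comes nearer.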